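Which bonds have to be made and broken in `C[C@@H:4]1[S:2][CH:7]=[C:6]1c1ccc([N+](=O)[O-])cc1>>C/[CH:4]=[C:6](\c1ccc([N+](=O)[O-])cc1)[CH:7]=[S:2]`?

The step drawn here, read from left to right, is a four-electron ring opening of a 2H-thiete.

Start with S2-C4: that is the one bond that has to be broken, and no bond has to be made between atoms that are apart in the reactant. On the left, S2, C4, C6 and C7 make up a four-membered ring. S2 is bonded to both C4 and C7, a double bond joins C7 and C6, and a single bond joins C6 and C4. C4 is a stereocentre carrying a methyl group and a hydrogen, C7 carries a hydrogen, and C6 carries a para-nitrophenyl group, with the nitro group on the benzene ring opposite C6.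

Breaking S2-C4 opens this ring into a chain. As drawn, S2-C7 rises to a double bond, C6-C4 rises to a double bond, and C7-C6 drops to a single bond. The product is a thioaldehyde: S2 ends the chain, bonded to C7 alone, and C4, with its methyl group and hydrogen, is now an alkene carbon and a stereocentre no longer.

The two barriers told here count from the reactant at its lowest located minimum; in this class one molecule passes through the saddle point; all at B3LYP-D3(BJ)/def2-SVP, geometries and harmonic frequencies too, as an ideal gas at 298.15 K and 1 atm. From electronic to Gibbs free energy a barrier adds three changes: zero-point energy, thermal enthalpy, and entropy times minus the temperature. This step has an electronic barrier of 22.6 kcal/mol; in free energy it stands at 21.3 kcal/mol: a correction of -1.3 kcal/mol. -1.2 kcal/mol is the median correction over 106 of the class's steps, and -1.9 kcal/mol to -0.5 kcal/mol holds four in five of them; the step told here lies inside that range. On a further step of the class take 1.2 kcal/mol off the electronic barrier and keep a margin of 0.7 kcal/mol: that held in at least four of five counted steps. The rule's answer for this step is 21.4 kcal/mol, the calculated barrier 21.3 kcal/mol; they part by 0.1 kcal/mol: inside the margin.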